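What sits on or next to the reacting atoms in `CC(C)O[C@@H]1C[C@H:7]2[CH:6]=[N:3][C@:4]1(C)[N:8]=[N:2]2>>CC(C)O[C@@H]1C[CH:7]=[CH:6][N:3]=[C:4]1C.[N:2]#[N:8]`? C4 is a quaternary carbon: it carries a methyl group, N3, N8 and a ring carbon that bears an isopropoxy group. C7 carries one hydrogen, N2, C6 and a methylene group, and that methylene group links it to the carbon with the isopropoxy group. C6 carries one hydrogen and stands double-bonded to N3. The two atoms N8 and N2 are double-bonded to each other and carry no substituent: N8 hangs on C4 and N2 hangs on C7.

How is the skeleton built? C4 and C7 are the bridgeheads of a bicyclic cage, and three bridges of two atoms each run between them. One bridge is N3 with C6, one is N8 with N2, and the third is the carbon with the isopropoxy group along with the methylene group. Each pair of bridges closes a six-membered ring.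

Which bonds must change to reach the products? C4-N8 breaks and N2-C7 breaks, and the bridge of N8 and N2 leaves the cage as a molecule of nitrogen. N8-N2 rises to a triple bond. In the bridge that stays, C6-N3 drops to a single bond, while C4-N3 and C7-C6 rise to double bonds.

What is left behind? One molecule goes in and two come out, and no atom is added. The organic product is a single six-membered ring with one nitrogen atom in it and two double bonds. The methyl group and the isopropoxy group keep their places, and the methylene group stays as drawn.

What does it cost to open this cage?

Each number in a solvent rests on single points at the gas-phase geometries, in electronic energy at B3LYP-D3(BJ)/def2-SVP, and is set against the gas phase; the barrier is counted from the minimum at the reactant end of the path; up to 0.5 kcal/mol counts as about the same.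

For the loss of nitrogen from the cage the calculation finds a barrier of 6.5 kcal/mol in the gas phase.

In the conductor-like model acetonitrile raises the barrier by 2.0 kcal/mol and toluene raises it by 1.1 kcal/mol.

In SMD acetonitrile raises the barrier by 2.3 kcal/mol and toluene raises it by 1.1 kcal/mol.

For each solvent the two continuum models, the conductor-like one and SMD, give barriers within 0.5 kcal/mol of each other.

The charges are IAO charges.

The labelled atoms are the bridgeheads C4 and C7, the bridge atoms N3 and C6, and the bridge nitrogens N2 and N8, and at them C4-N8 and N2-C7 break while C4-N3 and C7-C6 rise to double bonds, N8-N2 rises to a triple bond and C6-N3 drops to a single bond.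

Signs aside, the labelled atoms bear about as much charge at the transition state as at the reactant end of the path.

In every 100 steps computed alike whose labelled atoms bear about as much charge, signs aside, at the transition state, acetonitrile in the conductor-like model lowers the barrier in 51, raises it in 16 and leaves it about the same in 33: this step belongs to the 16 with the higher barrier; in SMD acetonitrile raises this step's barrier.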